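`CC[C:5]#[CH:4].Cl[B:1](Cl)[Cl:8]`

You have three bonds to deal with here, C5-B1, C4-Cl8 and B1-Cl8, in `CC[C:5]#[CH:4].Cl[B:1](Cl)[Cl:8]>>CC/[C:5](=[CH:4]/[Cl:8])[B:1](Cl)Cl`. The step drawn here, read from left to right, is a haloboration of an alkyne, boron and the halogen adding to one side over four centres. What are the two molecules? The alkyne is a terminal one: C4 carries one hydrogen, and C5 carries an ethyl group. The other partner is boron trichloride, with B1 holding three chlorines, Cl8 among them. Which bond is lost? B1-Cl8 breaks: Cl8 passes from B1 to C4, where C4-Cl8 forms, and C5-B1 forms at the other alkyne carbon. And C5-C4? It is drawn as a triple bond and drops to a double bond. In the product, C5 bears the ethyl group and a dichloroboryl group, and C4 bears hydrogen and Cl8. Across the double bond, as drawn, Cl8 stands cis to B1 and trans to the ethyl group. As its zero a barrier has the separated molecules; barriers are told in electronic energy, at B3LYP-D3(BJ)/def2-SVP; no structure was relaxed in a solvent model: each such model acts on the gas-phase geometries as they are. For this step a barrier of 13.5 kcal/mol in the gas phase stands beside one of 10.1 kcal/mol in a conductor-like polarizable continuum model of acetonitrile; that makes a shift of -3.4 kcal/mol. In the class as counted, 56 steps, a median shift of -3.3 kcal/mol is found, and a span of -5.6 kcal/mol to -1.0 kcal/mol for eight of ten; this step, itself counted, lies within that span. If a further step of this class is in question, the barrier in the gas phase less 3.3 kcal/mol serves as the estimate of the one in the conductor-like model of acetonitrile; that estimate has a margin of 2.3 kcal/mol (so far does the span reach from its median); such a margin leaves the continuum model's own error aside; at 2.3 kcal/mol the margin is over half of the median's 3.3 kcal/mol: the rule says which way the barrier shifts rather than how far. Taking this step as the case, 13.5 kcal/mol less 3.3 kcal/mol is 10.2 kcal/mol; the barrier computed in the conductor-like model of acetonitrile is 10.1 kcal/mol, so that 0.1 kcal/mol lies between the two, inside the margin; without the 3.3 kcal/mol of the rule the gap is 3.4 kcal/mol.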